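`O=[c:9]1[o:6][c:7](-c2ccc(Oc3ccccc3)cc2)[n:1][s:3]1>>O=[C:9]=[O:6].c1ccc(Oc2ccc([C:7]#[N+:1][S-:3])cc2)cc1`

`C[Si](C)(C)Oc1ccc(-[c:7]2[n:1][s:3][c:9](=O)[o:6]2)cc1>>C[Si](C)(C)Oc1ccc([C:7]#[N+:1][S-:3])cc1.O=[C:9]=[O:6]`

Read from left to right, both reactions drawn here are of one class: each is a loss of carbon dioxide from a 1,3,4-oxathiazol-2-one to a nitrile sulfide.

In both the phenoxy member and the trimethylsiloxy member, the reacting atoms make up one five-membered ring, read round as C9, O6, C7, N1 and S3. C9 is a carbonyl carbon: it carries an exocyclic oxygen and is bonded to O6 and S3. C7 stands between O6 and N1 and carries a benzene ring, and N1 is bonded to S3. Two bonds break in each reaction, C7-O6 and S3-C9, and no bond forms between atoms that were unbonded. The ring parts into two molecules. One holds C9, O6 and the exocyclic oxygen: this is carbon dioxide, with C9-O6 drawn as a double bond. The other holds C7, N1 and S3, linked in that order, with C7-N1 drawn as a triple bond, a formal positive charge on N1 and a formal negative charge on S3; the benzene ring stays on C7. The one group that is changed is the para substituent of that benzene ring. The phenoxy member has an oxygen there that bears a phenyl ring, and the trimethylsiloxy member has an oxygen that bears a silicon atom with three methyl groups. This group stands neither on an atom whose bond breaks nor next to one: C7 is bonded to one carbon of the benzene ring, and the group sits on the ring carbon para to it.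

The barriers are told at B3LYP-D3(BJ)/def2-SVP, in the gas phase, all of them; the geometries come from B3LYP-D3(BJ)/def2-SVP for both kinds of energy, the harmonic frequencies from the same level; the zero of both barriers is the reactant at its lowest located minimum; which barrier is the lower is said only for gaps over 1.0 kcal/mol; the free energies are for 298.15 K, each molecule taken as an ideal gas at 1 atm.

In electronic energy the barrier is 33.4 kcal/mol for the phenoxy member and 33.0 kcal/mol for the trimethylsiloxy member; with 0.4 kcal/mol between the two, the barriers are too close to call.

In free energy the calculation gives 30.5 kcal/mol for the phenoxy member and 29.3 kcal/mol for the trimethylsiloxy member, a gap of 1.2 kcal/mol with the trimethylsiloxy member as the lower.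

The barriers move by -2.9 kcal/mol for the phenoxy member and by -3.7 kcal/mol for the trimethylsiloxy member between electronic energy and free energy; the gap between the two, counted as the trimethylsiloxy member's barrier less the phenoxy member's, changes from -0.4 kcal/mol to -1.2 kcal/mol, by 0.8 kcal/mol.

Over 189 counted pairs, made of 157 reactions of this class, by size, the median move is 3.3 kcal/mol for a barrier and 0.2 kcal/mol for a gap, and eight gaps of ten move by 0.5 kcal/mol or less; among the 73 pairs with a called gap in electronic energy the order is the same in free energy for 64, the other way round for none and too close to call for 9; this pair is one of those counted.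

Should a further pair of this class come up, the estimate of the gap in free energy is the gap in electronic energy, to within 0.5 kcal/mol in eight cases of ten; a barrier by itself moves by 3.3 kcal/mol in the median, at least twice as far as a gap (0.2 kcal/mol); these numbers are on the change of the kind of energy alone, not on how true the harmonic treatment is.

This pair's gap moves by 0.8 kcal/mol, beyond the 0.5 kcal/mol that eight of ten keep; and an order that cannot be called in electronic energy is called in free energy: the lower barrier is the trimethylsiloxy member's.

How often such an estimate holds was counted on some computed cases of the class; for further cases it may hold less often.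

With the geometries unchanged, a better level, ωB97M-V/def2-TZVP, gives electronic barriers of 40.4 kcal/mol for the phenoxy member and 40.3 kcal/mol for the trimethylsiloxy member.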